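Exam question: for the step `COC(C[C:1]#[CH:9])OC.C[BH:2]C>>COC(C/[CH:1]=[CH:9]/[B:2](C)C)OC`, which bonds change, in what order, and how high is the barrier?

C9 is the terminal carbon of the triple bond and carries one hydrogen. C1 is the internal carbon and carries a methylene group, which is joined to the carbon bearing two methoxy groups. B2 carries two methyl groups and H2. Two bonds form, C9-B2 and C1-H2, and one breaks, B2-H2. C9-C1 is drawn triple on the left and double on the right. The step drawn here, read from left to right, is a hydroboration of an alkyne by a free monomeric borane, boron and hydrogen adding to one side over four centres.

From these structures the forecaster reasoned that the empty p orbital on boron would engage the triple bond. The forecaster argued that boron-carbon bonding would polarize the triple bond and make C1 able to accept the hydrogen. C9-B2 should therefore change before C1-H2. All three bond changes should run in a single stage with no intermediate. The forecaster reasoned that a weak boron-hydrogen bond and one pi bond would give way to a carbon-boron and a carbon-hydrogen sigma bond. Such a strongly exothermic step should have an early transition state. The forecaster assumed that the side chain would be too remote to influence the triple bond. A figure for the barrier was guessed from these considerations alone.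

What follows is electronic energy at B3LYP-D3(BJ)/def2-SVP in the gas phase wherever nothing else is named, with each barrier counted from the complex of the two partners. By bond order is meant the Wiberg bond order in the IAO basis, by charge the IAO charge. The atoms to watch are C1, C9, B2 and H2. At 25% of the stretch of the path in which the bonds change the electronic energy at B3LYP-D3(BJ)/def2-SVP in the gas phase is 4.9 kcal/mol above the complex of the two partners, with C9-B2 at 1.88 Å (bond order 0.43), C1-H2 at 2.09 Å (0.04), B2-H2 at 1.23 Å (0.87).

Where does the transition state lie? The transition state lies at 35% of the stretch of the path in which the bonds change. The blind forecast that the transition state would be early holds: judged by how far the bond changes have come at the transition state, 29% on average (under 40% early, over 60% late), the transition state is early; the per cent of the stretch says where it lies on the way, which is another measure.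

How high is the barrier? The calculation gives a 6.3 kcal/mol barrier in electronic energy above the complex of the two partners at ωB97M-V/def2-TZVP//B3LYP-D3(BJ)/def2-SVP in the gas phase. The path's own profile has a 5.7 kcal/mol barrier in electronic energy above the complex of the two partners at B3LYP-D3(BJ)/def2-SVP in the gas phase. The blind forecast of 8.0 kcal/mol for the barrier in electronic energy above the complex of the two partners at B3LYP-D3(BJ)/def2-SVP in the gas phase was 2.3 kcal/mol too high.

Do the bonds change together or one after the other? The blind forecast that the path would run in one stage holds: along the path the bonds change in one stage. As to the sequence, the forecast that C9-B2 would change before C1-H2 along the path holds: along the path C1-H2 lags behind C9-B2. C9-B2 is half changed at 34% of the stretch of the path in which the bonds change, and C1-H2 is half changed at 51% of that stretch.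

Next comes H2, with its bonds to B2 and C1. At 49% of the stretch of the path in which the bonds change the electronic energy at B3LYP-D3(BJ)/def2-SVP in the gas phase is 0.8 kcal/mol above the complex of the two partners, with C9-B2 at 1.65 Å (bond order 0.78), C1-H2 at 1.40 Å (0.42), B2-H2 at 1.34 Å (0.47). At 49% of that stretch the path is not yet at its end: the energy there lies 48.7 kcal/mol above the minimum at the product end of the path. The step has a reaction energy in electronic energy between the minima at the two ends of the path at B3LYP-D3(BJ)/def2-SVP in the gas phase that comes to -47.9 kcal/mol.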